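How high is the climb when this molecule splits in two, and what do its bonds do on the way?

Good question, and the place to begin is the drawing: `[H]/[N:9]=[C:2](\[NH2:3])[CH2:5][C:7](=O)C(N)=O>>[NH:9]=[C:2]=[CH2:5].NC(=O)[C:7](=O)[NH2:3]`. Take the reacting atoms one at a time. C2 carries two nitrogens, N9 through a double bond and N3 through a single bond as an amino group. C2 is also joined to C5, a methylene carbon whose other link runs onward to C7. C7 is a ketone carbon, and its remaining neighbour is the carbon of an amide group. So the chain runs from the nitrogens on C2, through C5, to a ketone and an amide side by side.

Now set the two sides against each other. On the right, N3 is bonded to C7, and C5 has parted from C7. That means C7-N3 forms, while C5-C7 and C2-N3 break. The nitrogen N3 therefore changes partners, from C2 to C7. C5-C2 rises to a double bond. One molecule becomes two: C5, C2 and N9 leave as the cumulated chain `[CH2:5]=[C:2]=[NH:9]`, and C7 with its new nitrogen leaves as `NC(=O)[C:7]([NH2:3])=O`. At the transition state N3, C2, C5 and C7 make a ring of four atoms, with C2-N9 outside it. All of this is read off the two sides of the drawing.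

Before any numbers, let us hear what a forecaster would make of these structures alone. The forecaster reasoned that N3 would add to C7 at the outset, with the neighbouring carbonyl group making C7 a ready target. C5-C7 should then lengthen only once C7 had taken on tetrahedral character. The forecaster concluded that the path would run in two stages, an addition and then a sudden fragmentation. It reasoned that the products would lie above the reactant, so the saddle should come late with C5-C7 largely broken. The forecaster argued that the four-atom ring, the lost conjugation and the energy cost of the reaction would all add to the barrier.

Now we follow the path and let the calculation speak. Energies are given in electronic energy at B3LYP-D3(BJ)/def2-SVP in the gas phase, unless something else is named, and a barrier is counted from the minimum at the reactant end of the path. By bond order is meant the Wiberg bond order in the IAO basis.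

Our first stop is the top of the climb. Where along the way does it stand? The transition state lies at 73% of the stretch of the path in which the bonds change. Here, look at the three bonds around C7 and N3. At 73% of the stretch of the path in which the bonds change the electronic energy at B3LYP-D3(BJ)/def2-SVP in the gas phase is 59.1 kcal/mol above the minimum at the reactant end of the path, with C7-N3 at 1.48 Å (bond order 0.88), C5-C7 at 2.48 Å (0.18), C2-N3 at 1.68 Å (0.65). The blind forecast that the transition state would be late holds: judged by how far the bond changes have come, the transition state is late.

How much does that top cost? The climb to this saddle point comes out as a barrier of 59.1 kcal/mol in electronic energy above the minimum at the reactant end of the path at B3LYP-D3(BJ)/def2-SVP in the gas phase. Beside it stands a barrier of 62.9 kcal/mol in electronic energy above the minimum at the reactant end of the path at ωB97M-V/def2-TZVP//B3LYP-D3(BJ)/def2-SVP in the gas phase. As for the height, the blind forecast of 45.0 kcal/mol for the barrier in electronic energy above the minimum at the reactant end of the path at B3LYP-D3(BJ)/def2-SVP in the gas phase lies 14.1 kcal/mol under the calculated value.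

Next, the timing. Do the bonds change together or one after the other? A patient way to see it is to take the bonds one by one. C7-N3 is half changed at 46% of the stretch of the path in which the bonds change, C5-C7 is half changed at 51% of that stretch, and C2-N3 is half changed at 75% of that stretch. Along the path C5-C7 changes before C2-N3. For the two bonds at C7, the blind forecast that C7-N3 would change before C5-C7 along the path stays open: the calculation does not settle it. Turning to the form of the path, the forecast that the path would run in two stages does not hold: along the path the bonds change in one stage.

Now go past the top and keep your eye on N3 and C5. How much of the link between N3 and C2 remains near the close of the stretch? At 99% of the stretch of the path in which the bonds change the electronic energy at B3LYP-D3(BJ)/def2-SVP in the gas phase is 34.4 kcal/mol above the minimum at the reactant end of the path, with C7-N3 at 1.37 Å (bond order 1.18), C5-C7 at 2.71 Å (0.02), C2-N3 at 2.22 Å (0.10). Remember that at 99% of that stretch the path is not yet at its end: the energy there lies 21.1 kcal/mol above the minimum at the product end of the path. The step overall has a 13.3 kcal/mol reaction energy in electronic energy between the minima at the two ends of the path at B3LYP-D3(BJ)/def2-SVP in the gas phase.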